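`FC(F)(F)C(F)(F)[C:1]([CH2:8][CH2:7][CH:4]=[CH2:9])=[CH2:2]`

On seeing `C=CCCC(=C)C(F)(F)C(F)(F)F`, the forecaster thought of a shift that hands back the same molecule. The drawn structures show what has to happen. C7-C8, the single bond in the middle of the chain, breaks. C9-C2 forms between the two methylene ends of the double bonds. C4-C7 rises to a double bond, and so does C8-C1. C9-C4 drops to a single bond, and C1-C2 does likewise. The pentafluoroethyl group stands on C1 on both sides of the arrow, and the labelled reaction `FC(F)(F)C(F)(F)[C:1]([CH2:8][CH2:7][CH:4]=[CH2:9])=[CH2:2]>>FC(F)(F)C(F)(F)[C:1](=[CH2:8])[CH2:2][CH2:9][CH:4]=[CH2:7]` shows where each carbon ends up. The six reacting atoms form a ring of six atoms at the transition state, and the path asked about is the boat.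

The forecaster reasoned that C1 would be the middle carbon of its three-carbon fragment both in the starting material and in the product. It reasoned that the reaction should therefore be symmetric. From that symmetry the transition state was expected to lie midway along the path, and the two partial bonds were expected to be of equal length.

For the height of the climb, the forecaster argued that the boat should cost extra against the chair through eclipsing along the two fragments. It thought that the ends of the two fragments would also interact unfavourably in the boat, mistaking the site of that extra interaction, which lies between the middle carbons, C1 and C4. The forecaster pictured some radical-like character at the fragment centres in the transition state, and it thought that a substituent on C1 would steady that character. That should pull the two partial bonds in somewhat and take something off the barrier, in the forecaster's view. It assumed that a saturated fluoroalkyl group would do little by conjugation, so that the effect should stay slight. From this the forecaster expected a boat slightly tighter than that of the unsubstituted diene.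

Now to what the calculation has, geometry to begin with. The bond to be made is taken up at the start of this part. The optimised saddle point has a C9-C2 distance of 2.17 Å at the transition state, and the finished bond shows a C9-C2 distance of 1.55 Å at the product end of the path. The blind forecast of 2.12 Å for C9-C2 at the transition state was 0.05 Å too short, which counts as a hit. Then the bond to be given up. It starts from a C7-C8 distance of 1.55 Å at the reactant end of the path, and the stretched contact appears as a C7-C8 distance of 2.19 Å at the transition state. On this second distance, the forecast of 2.12 Å for C7-C8 was 0.07 Å too short, which counts as a hit. Side by side, C9-C2 at the transition state, 2.17 Å, and C7-C8, 2.19 Å, are about the same.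

Distances are one way to look at the ring; how much bonding each contact carries is another. A word on terms: by bond order is meant the Wiberg bond order in the IAO basis, by charge the IAO charge, at B3LYP-D3(BJ)/def2-SVP. The two contacts across the ring carry a bond order of 0.42 for C9-C2 at the transition state and a bond order of 0.41 for C7-C8. Of the four bonds along the two fragments, one pair shows a bond order of 1.47 for C4-C7 and a bond order of 1.46 for C9-C4. The pair at the substituted carbon shows a bond order of 1.44 for C8-C1 and a bond order of 1.43 for C1-C2. In terms of progress, C9-C2 has made 43% of its change in bond order, and C7-C8 has made 58% of its change in bond order. As for the course of the path, along the path the bonds change in one stage. Over both contacts, the two forming and breaking bonds have made 51% of their change in bond order on average at the transition state. Where the saddle point stands on the path is then said plainly: the blind forecast that the transition state would be central holds: the transition state is central.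

What remains is the energy. The convention comes in here: barriers are counted from the minimum at the reactant end of the path; unless something else is named they are given in electronic energy, in the gas phase, at ωB97M-V/def2-TZVP//B3LYP-D3(BJ)/def2-SVP. The two ends of the path are separated by a reaction energy in electronic energy between the minima at the two ends of the path at ωB97M-V/def2-TZVP//B3LYP-D3(BJ)/def2-SVP in the gas phase that comes to -0.4 kcal/mol. A surrounding medium was tried as well: going from the gas phase to the SMD (solvation model based on density) continuum model of toluene at B3LYP-D3(BJ)/def2-SVP, in electronic energy, moves the barrier, counted from the reactant at its lowest located minimum, by 0.3 kcal/mol, which counts as about the same. For the polar medium, going from the gas phase to the SMD (solvation model based on density) continuum model of acetonitrile at B3LYP-D3(BJ)/def2-SVP, in electronic energy, moves the barrier, counted from the reactant at its lowest located minimum, by 0.7 kcal/mol, which counts as about the same. Across the functionals, the barrier in electronic energy above the minimum at the reactant end of the path in the gas phase, always with the saddle point and the minima on both sides as optimised at B3LYP-D3(BJ)/def2-SVP, comes to 37.2 kcal/mol at B3LYP-D3(BJ)/def2-SVP, 39.6 kcal/mol at B3LYP/6-31G(d), 38.4 kcal/mol at PBE0-D3(BJ)/def2-TZVP, 43.7 kcal/mol at ωB97X-D/def2-TZVP and 43.4 kcal/mol at ωB97M-V/def2-TZVP. With regard to the climb, the blind forecast of 41.0 kcal/mol for the barrier in electronic energy above the minimum at the reactant end of the path at ωB97M-V/def2-TZVP//B3LYP-D3(BJ)/def2-SVP in the gas phase was 2.4 kcal/mol too low.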